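What has to be known before a barrier is worth quoting? Start with the drawing: `CO[C:4](C)=[CH2:9].C[C:3](=[O:5])[O:2][OH:8]>>CO[C@@:4]1(C)[CH2:9][O:8]1.C[C:3]([OH:5])=[O:2]`. C4 carries a methoxy group and a methyl group, and C9 beside it is the methylene end of the double bond. In the other molecule, O8 is the terminal peroxy oxygen, bonded to O2 and to H8, and O2 is joined to C3, which bears O5 as its carbonyl oxygen and a methyl group. The step drawn here, read from left to right, is an epoxidation of an alkene by a peracid (the Prilezhaev reaction). Reading the two sides against each other, C9-O8 and C4-O8 form, O8-O2 breaks, O8-H8 breaks and H8-O5 forms. C9-C4 drops to a single bond, C3-O5 drops to a single bond, and O2-C3 rises to a double bond. So O8 ends up bridging C4 and C9, and H8 ends up on O5.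

How high is the saddle point of this step? Which kind of energy does that height refer to, and counted from where? A convention has to come first. Unless something else is named, an energy here is an electronic energy at ωB97M-V/def2-TZVP on geometries from B3LYP-D3(BJ)/def2-SVP in the gas phase, and a barrier is counted from the separated molecules. On that convention the step has a 19.8 kcal/mol barrier in electronic energy above the separated molecules at ωB97M-V/def2-TZVP//B3LYP-D3(BJ)/def2-SVP in the gas phase.

Does the kind of energy matter? Zero-point energy is the first thing to check: going from electronic energy to electronic energy with zero-point energy at B3LYP-D3(BJ)/def2-SVP in the gas phase moves the barrier, counted from the separated molecules, by 0.0 kcal/mol, which counts as about the same. Enthalpy is next, and the same saddle point carries a 19.9 kcal/mol barrier in enthalpy above the separated molecules at ωB97M-V/def2-TZVP//B3LYP-D3(BJ)/def2-SVP in the gas phase. Free energy comes after that, with a 30.7 kcal/mol barrier in free energy (harmonic, 1 atm) above the separated molecules at ωB97M-V/def2-TZVP//B3LYP-D3(BJ)/def2-SVP in the gas phase. What hangs on the low modes? A different treatment of them yields a 31.9 kcal/mol barrier in free energy (low modes after Grimme, 1 atm) above the separated molecules at ωB97M-V/def2-TZVP//B3LYP-D3(BJ)/def2-SVP in the gas phase.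

One more choice remains. The standard state of a free energy is the agreed reference to which the value refers: a fixed pressure for a gas, a fixed concentration for a dissolved species. With a concentration as the reference, the harmonic treatment brings a 28.8 kcal/mol barrier in free energy (harmonic, 1 M) above the separated molecules at ωB97M-V/def2-TZVP//B3LYP-D3(BJ)/def2-SVP in the gas phase. The other low-mode treatment brings a 30.0 kcal/mol barrier in free energy (low modes after Grimme, 1 M) above the separated molecules at ωB97M-V/def2-TZVP//B3LYP-D3(BJ)/def2-SVP in the gas phase.

Every barrier up to here starts from the separated molecules. Is that the right zero to ask about? The two partners also form a complex, the minimum at the reactant end of the path. Starting there, the step has a 25.1 kcal/mol barrier in electronic energy above the complex of the two partners at ωB97M-V/def2-TZVP//B3LYP-D3(BJ)/def2-SVP in the gas phase. The same zero gives a 25.0 kcal/mol barrier in free energy (low modes after Grimme, 1 atm) above the complex of the two partners at ωB97M-V/def2-TZVP//B3LYP-D3(BJ)/def2-SVP in the gas phase. How far apart do the two zeros lie? Counted from the complex of the two partners the barrier in electronic energy at B3LYP-D3(BJ)/def2-SVP in the gas phase is 8.0 kcal/mol higher than counted from the separated molecules. One caution: in a basis of this size each partner borrows the other's basis functions once the two are close, which lowers the complex and the transition state by a few kcal/mol against the separated molecules (basis-set superposition).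

And where does the step lead? The path has a reaction energy in electronic energy between the minima at the two ends of the path at B3LYP-D3(BJ)/def2-SVP in the gas phase that comes to -53.8 kcal/mol. It also has a reaction energy in electronic energy between the minima at the two ends of the path at ωB97M-V/def2-TZVP//B3LYP-D3(BJ)/def2-SVP in the gas phase that comes to -53.9 kcal/mol.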